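Start with the groups on and next to the reacting atoms, and read them off this drawing: `Fc1ccccc1[C:5]([CH:7]=[C:3]=[O:1])=[O:2].C[C:4]#[CH:8]>>C[c:4]1[c:3](=[O:1])[cH:7][c:5](-c2ccccc2F)[o:2][cH:8]1`. As drawn, from left to right, this step is a [4+2] cycloaddition of an alpha-oxoketene with an alkyne to a 4H-pyran-4-one. What does the ketene carry? Its chain runs O1, C3, C7, C5, O2: O1 is double-bonded to C3, C3 is double-bonded to C7, and C7, which bears one hydrogen, is singly bonded to the ketone carbon C5, whose oxygen is O2. On C5 stands a phenyl ring with a fluorine on the ring carbon next to the point of attachment. And the other molecule? It is propyne: C4 carries the methyl group, C8 carries one hydrogen, and a triple bond joins the two. Which bonds are new? Two bonds form: O2-C8 joins the ketone oxygen to the alkyne end that bears the hydrogen, and C3-C4 joins the central carbon of the ketene to the alkyne carbon that bears the methyl group. The ring of the product has six atoms: O2, C5, C7, C3, C4 and C8. What happens to the bonds between them? C5-C7 rises to a double bond, O2-C5 drops to a single bond, and C7-C3 drops to a single bond. C8-C4, triple in the alkyne, is double in the product. You now find the methyl group on C4, beside the carbonyl carbon C3, and the fluorophenyl group on C5, beside the ring oxygen O2.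

The structures are the gas-phase ones throughout, and a solvent model is laid on them in single-point calculations; one level serves throughout, B3LYP-D3(BJ)/def2-SVP, and the energies are electronic; as its zero a barrier has the separated molecules. For this step the calculation gives a barrier of 17.2 kcal/mol in the gas phase and of 18.7 kcal/mol in a conductor-like polarizable continuum model of toluene, and the shift is +1.5 kcal/mol. In the class as counted, 277 steps, the median shift of the barrier is +1.4 kcal/mol; eight of ten lie between +0.8 kcal/mol and +1.8 kcal/mol; this step is one of the counted; it lies within that span. For a further step that belongs to this class, the estimate of the barrier in the conductor-like model of toluene is the value in the gas phase plus 1.4 kcal/mol; that estimate has a margin of 0.6 kcal/mol, the farthest that the span runs from its median; the margin is on the shift alone, not on how true the continuum model is. With this step's own numbers the rule reads 17.2 kcal/mol plus 1.4 kcal/mol, or 18.6 kcal/mol, while the conductor-like model of toluene gives 18.7 kcal/mol, a distance of 0.1 kcal/mol, inside the margin; with nothing added the gap would be 1.5 kcal/mol. This step's gas-phase barrier is better taken from ωB97M-V/def2-TZVP, which on the same geometries gives 25.3 kcal/mol.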